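`Fc1cccc([C:8]([CH:6]=[C:4]=[O:2])=[O:3])c1.C[C:1](C(F)(F)F)=[O:9]`

Two bonds to make, O3-C1 and C4-O9, and none to break outright, all read off `Fc1cccc([C:8]([CH:6]=[C:4]=[O:2])=[O:3])c1.C[C:1](C(F)(F)F)=[O:9]>>C[C@:1]1(C(F)(F)F)[O:3][C:8](c2cccc(F)c2)=[CH:6][C:4](=[O:2])[O:9]1`. The step drawn here, read from left to right, is a [4+2] cycloaddition of an alpha-oxoketene with a carbonyl compound to a 1,3-dioxin-4-one.

Ketene partner, `[O:2]=[C:4]=[CH:6][C:8](=[O:3])c1cccc(F)c1`: O3 is the ketone oxygen, doubly bonded to C8. C8 carries the meta-fluorophenyl ring and is singly bonded to C6. C6 holds one hydrogen and is doubly bonded to C4. C4 is the inner carbon of the ketene, with its second double bond going to O2. The four-atom unit of this partner is O3, C8, C6 and C4, with O2 as a spectator on its far end.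

Ketone partner, `C[C:1](=[O:9])C(F)(F)F`: C1 is the carbonyl carbon, doubly bonded to O9, and it carries a methyl group and a trifluoromethyl group. C1 and O9 are the two-atom unit.

The changes, by label. O3 of the ketene partner attaches to C1 of the ketone partner, and the O3-C1 bond forms. At the other end O9 attaches to C4, and the C4-O9 bond forms. Inside the ketene partner, O3-C8 drops to a single bond, C8-C6 rises to a double bond, and C6-C4 drops to a single bond. In the ketone partner, C1-O9 drops to a single bond. O2 stays on C4, drawn doubly bonded on each side of the arrow.

New in `C[C@@:1]1(C(F)(F)F)[O:9][C:4](=[O:2])[CH:6]=[C:8](c2cccc(F)c2)[O:3]1` is a six-membered ring of O3, C8, C6, C4, O9 and C1. C1 is now a stereocentre bearing two ring oxygens, the methyl group and the trifluoromethyl group. C8 bears O3 and the aryl ring, and C4 bears O9 and O2.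

The geometries come from B3LYP-D3(BJ)/def2-SVP; the barriers, electronic energies in the gas phase, count from the complex of the two partners. The two molecules first bind to a complex that lies 6.6 kcal/mol below them at M06-2X/def2-TZVP; from the separated molecules the saddle point stands at 3.8 kcal/mol: the barriers here count from the complex, where the climb starts. Between M06-2X/def2-TZVP and ωB97M-V/def2-TZVP this step's barrier moves by -1.4 kcal/mol: from 10.4 kcal/mol to 9.0 kcal/mol. In its class, 248 steps computed alike, the same change comes to -1.1 kcal/mol in the median and to between -1.5 kcal/mol and -0.7 kcal/mol in eight of ten: this step lies inside that span. In eight of ten or more of these steps the class's median, added to the barrier at M06-2X/def2-TZVP, gave the barrier at ωB97M-V/def2-TZVP to within 0.4 kcal/mol: on a next step of the class computed alike allow for that much. On this step itself 10.4 kcal/mol with the median added gives 9.3 kcal/mol, 0.3 kcal/mol from the 9.0 kcal/mol at ωB97M-V/def2-TZVP: within that allowance; taken as it is, the barrier at M06-2X/def2-TZVP misses that at ωB97M-V/def2-TZVP by 1.4 kcal/mol; this step is itself among the 248 steps counted.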